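`C1C[CH:6]([CH:4]=[O:8])[CH2:5]1`

Let us start at the board with the drawing. We have a four-membered carbon ring, and on C6 stands a formyl group: C4 carries H4 and is double-bonded to O8. The ring neighbour of C6 on the reacting side is C5, and C5 carries H5. The step as drawn is `C1C[CH:6]([CH:4]=[O:8])[CH2:5]1>>C1C[CH:6]=[CH:5]1.[H][H].[O+:8]#[C-:4]`.

Now we read across the arrow. One molecule becomes three: cyclobutene, dihydrogen and carbon monoxide. Three bonds break, C4-H4, C5-H5 and C4-C6. One bond forms, H4-H5, in the same step. C6-C5 rises to a double bond in the ring, and C4-O8 rises to a triple bond. At the saddle point, five of the six named atoms form a ring, and a bond that changes lies outside it.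

That saddle point and the minima on both sides were optimised at B3LYP-D3(BJ)/def2-SVP. Every other level here is a single point on those geometries. So we have questions to put on the board. How high is the barrier at each level? How far does the number differ from one level to another? And what lies between the two ends of the path?

Unless something else is named, an energy here is an electronic energy at B3LYP-D3(BJ)/def2-SVP in the gas phase, and a barrier is counted from the minimum at the reactant end of the path. We begin with a barrier of 77.6 kcal/mol in electronic energy above the minimum at the reactant end of the path at B3LYP-D3(BJ)/def2-SVP in the gas phase. Next comes a barrier of 78.8 kcal/mol in electronic energy above the minimum at the reactant end of the path at B3LYP/def2-SVP//B3LYP-D3(BJ)/def2-SVP in the gas phase. Moving along the board, we write down a barrier of 80.3 kcal/mol in electronic energy above the minimum at the reactant end of the path at M06-2X/def2-TZVP//B3LYP-D3(BJ)/def2-SVP in the gas phase. The calculation also gives a barrier of 80.8 kcal/mol in electronic energy above the minimum at the reactant end of the path at ωB97M-V/def2-TZVP//B3LYP-D3(BJ)/def2-SVP in the gas phase.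

Now the two ends of the path. We begin this column with a 47.2 kcal/mol reaction energy in electronic energy between the minima at the two ends of the path at B3LYP-D3(BJ)/def2-SVP in the gas phase. Beside it we place a 46.0 kcal/mol reaction energy in electronic energy between the minima at the two ends of the path at B3LYP/def2-SVP//B3LYP-D3(BJ)/def2-SVP in the gas phase. Then we have a 40.2 kcal/mol reaction energy in electronic energy between the minima at the two ends of the path at M06-2X/def2-TZVP//B3LYP-D3(BJ)/def2-SVP in the gas phase. The column closes with a 40.7 kcal/mol reaction energy in electronic energy between the minima at the two ends of the path at ωB97M-V/def2-TZVP//B3LYP-D3(BJ)/def2-SVP in the gas phase.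

Back to the barriers on those geometries, in the same order as before. In electronic energy in the gas phase, the change from B3LYP-D3(BJ)/def2-SVP to B3LYP/def2-SVP//B3LYP-D3(BJ)/def2-SVP raises the barrier, counted from the minimum at the reactant end of the path, by 1.3 kcal/mol. For the next entry, in electronic energy in the gas phase, the change from B3LYP-D3(BJ)/def2-SVP to M06-2X/def2-TZVP//B3LYP-D3(BJ)/def2-SVP raises the barrier, counted from the minimum at the reactant end of the path, by 2.7 kcal/mol. And for the remaining entry, in electronic energy in the gas phase, the change from B3LYP-D3(BJ)/def2-SVP to ωB97M-V/def2-TZVP//B3LYP-D3(BJ)/def2-SVP raises the barrier, counted from the minimum at the reactant end of the path, by 3.3 kcal/mol.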